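What sits on the reacting atoms of `C[O:6][C:2]CF.C[SiH:9](C)C>>C[O:6][C@H:2](CF)[Si:9](C)(C)C`? C2 of `C[O:6][C:2]CF` carries a methoxy group, bound through O6, and a fluoromethyl group, whose fluorine stands one carbon away from C2; C2 bears no hydrogen. Si9 of `C[SiH:9](C)C` carries three methyl groups and H9.

The step drawn here, read from left to right, is an insertion of a singlet carbene into the Si-H bond of a hydrosilane.

How many molecules stand on each side? The left side holds two, the carbene and the hydrosilane, and the right side holds one, `C[O:6][C@H:2](CF)[Si:9](C)(C)C`.

Which bonds are new on the product side? C2-Si9 forms, and this joins the trimethylsilyl group to the carbene carbon. C2-H9 forms as well, and this places H9 on that same carbon.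

Which bond is gone? Si9-H9 breaks, so the two atoms that it joined now stand apart, each bound to C2.

What does the drawing add at C2? On the product side, C2 is a stereocentre with four different groups, drawn as a single configuration.

The class is one in which two molecules become one; for both reaction energies the reactant side's energy is taken off the product side's: a difference between the separate, relaxed molecules of the two sides; a single level serves throughout, B3LYP-D3(BJ)/def2-SVP in the gas phase, for geometries and harmonic frequencies too. For this step the calculation gives a reaction energy of -75.7 kcal/mol in electronic energy and of -71.0 kcal/mol with zero-point energy: its correction is +4.7 kcal/mol. The correction is a change in zero-point energy, the energy that every vibration keeps even at absolute zero: two molecules end as one, so free motion has turned into further vibrations, and the product side holds more zero-point energy. Taking every class together, over 22,029 computed steps in which two molecules become one, none larger than 28 non-hydrogen atoms, the corrections centre on a median of +4.5 kcal/mol, with four in five between +3.4 kcal/mol and +5.6 kcal/mol; a step of an unknown class can go by this: add 4.5 kcal/mol to its electronic reaction energy, give or take 1.1 kcal/mol. That margin comes from the classes counted, most of them cycloadditions, and holds less often outside them. +5.0 kcal/mol is the median correction of 39 counted steps of this one class; four in five of them lie from +4.4 kcal/mol to +5.6 kcal/mol; this step lies inside that range. The finer rule puts the reaction energy with zero-point energy of a further step of the class at its electronic reaction energy plus 5.0 kcal/mol, margin 0.6 kcal/mol, as far as that range reaches from the median; such a margin covers the correction alone and says nothing of how accurate either reaction energy is. The coarser rule, worked on this step, gives -71.2 kcal/mol where the calculation has -71.0 kcal/mol: 0.2 kcal/mol apart, inside the coarser rule's margin of 1.1 kcal/mol. By the class's rule the estimate is -75.7 kcal/mol plus 5.0 kcal/mol, or -70.7 kcal/mol: a gap of 0.3 kcal/mol to the computed -71.0 kcal/mol, inside that rule's margin of 0.6 kcal/mol; the nearer estimate is the coarser one.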